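How high is the climb in `CC(C)[C:5]1=[C:1](C)[CH2:8][C:7](=[O:9])[CH2:2]1>>CC(C)[C:5]([C:1](C)=[CH2:8])=[CH2:2].[C-:7]#[O+:9]`, and what do the two breaking bonds look like at the top?

The forecaster thought that C7 should leave the five-membered ring with O9 in a single motion. Let us look at the drawing with that picture in mind. The ring holds C5, C1, C8, C7 and C2, with a double bond between C5 and C1. C7 carries O9 as a carbonyl group, C5 carries the isopropyl group, and C1 carries the methyl group. Neither group stands on C2 or C8, the two methylene carbons. On the way to the drawn products, C2-C7 and C8-C7 break, C2-C5 and C1-C8 rise to double bonds, C5-C1 drops to a single bond, and C7-O9 rises to a triple bond as C7 and O9 leave as carbon monoxide.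

The step drawn here, read from left to right, is a cheletropic loss of carbon monoxide from a cyclic ketone to a diene.

Now let us follow the forecaster's reasoning on the cost, one stage at a time. The forecaster reasoned that this loss should be costly. It argued that two strong carbon-carbon single bonds would have to be largely broken before the diene and the free carbon monoxide could pay anything back. The forecaster expected the methyl and isopropyl groups to help a little by stabilising the growing diene.

Next comes the position of the transition state. The forecaster thought that the step should be uphill in energy. That should pull the transition state toward the product side, but the forecaster expected the pull to be mild, because the new double bonds should start forming while the old bonds stretch. The forecaster concluded that the transition state would be central.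

The two breaking bonds came last. The forecaster reasoned that the isopropyl group on C5, next to C2, should push C2-C7 a little further along than C8-C7. It expected C2-C7 to be the longer of the two. The forecaster guessed one figure for the barrier and one for each breaking bond.

With that laid out, we can turn to the calculation. One convention applies from here on: what follows is electronic energy at ωB97M-V/def2-TZVP on geometries from B3LYP-D3(BJ)/def2-SVP in the gas phase wherever nothing else is named, with each barrier counted from the minimum at the reactant end of the path. The overall balance of the step is a reaction energy in electronic energy between the minima at the two ends of the path at ωB97M-V/def2-TZVP//B3LYP-D3(BJ)/def2-SVP in the gas phase that comes to 26.2 kcal/mol. Then comes the climb itself, and several methods can speak to it. With the saddle point and the minima on both sides kept as optimised at B3LYP-D3(BJ)/def2-SVP, the barrier in electronic energy above the minimum at the reactant end of the path in the gas phase comes to 56.4 kcal/mol at B3LYP-D3(BJ)/def2-SVP, 54.6 kcal/mol at B3LYP-D3(BJ)/6-31G(d), 53.2 kcal/mol at B3LYP-D3(BJ)/def2-TZVP, 61.5 kcal/mol at ωB97X-D/6-311+G(d,p) and 58.6 kcal/mol at ωB97M-V/def2-TZVP. The blind forecast of 46.0 kcal/mol for the barrier in electronic energy above the minimum at the reactant end of the path at ωB97M-V/def2-TZVP//B3LYP-D3(BJ)/def2-SVP in the gas phase lies 12.6 kcal/mol under the calculated value.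

You also asked about the two bonds. Take C2-C7 on its own. The optimised structures have C2-C7 at 1.53 Å at the reactant end of the path and C2-C7 at 2.10 Å at the transition state. The forecast of 2.20 Å for C2-C7 is 0.10 Å longer than the calculated value and counts as a hit. Now do the same for C8-C7. The calculation shows C8-C7 at 1.53 Å at the reactant end of the path and C8-C7 at 2.13 Å at the transition state. The forecast of 2.14 Å for C8-C7 is 0.01 Å longer than the calculated value and counts as a hit. C2-C7 at the transition state, 2.10 Å, and C8-C7, 2.13 Å, are about the same.

The motion at the top of the climb can be read as well. The optimised structure has a single imaginary frequency of 512i cm-1. Of the stretching of the two breaking bonds in the imaginary mode, C2-C7 makes up 51%, and of the stretching of the two breaking bonds in the imaginary mode, C8-C7 makes up 49%. The path runs in one stage, and along the path C8-C7 and C2-C7 change together.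

The same bonds can be read by order as well as by length. The charges are IAO charges and the bond orders are of Wiberg's kind, in the IAO basis, at B3LYP-D3(BJ)/def2-SVP. The breaking bonds have a bond order of 0.42 for C2-C7 at the transition state and a bond order of 0.40 for C8-C7. Along the carbon chain stand a bond order of 1.40 for C2-C5, a bond order of 1.41 for C1-C8 and a bond order of 1.36 for C5-C1. The departing unit has a bond order of 2.23 for C7-O9. The charge at the carbonyl carbon runs from C7 with a charge of 0.40 e at the reactant end of the path to C7 with a charge of 0.20 e at the transition state.

That leaves the question of how far the step has come. C2-C7 has made 57% of its change in bond order, and C8-C7 has made 58% of its change in bond order. The two bonds share a synchronicity of 0.99 at the transition state. On average the two breaking bonds stand at 58% of their change in bond order at the transition state. The blind forecast that the transition state would be central holds: the transition state is central.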